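What happens to the atoms in `Oc1ccc(/[CH:2]=[CH:1]/[CH2:4][O:7][CH:3]=[CH2:8])cc1>>Oc1ccc([C@@H:2]([CH2:8][CH:3]=[O:7])[CH:1]=[CH2:4])cc1`, and how high is its barrier?

Six atoms form the ring in which the bonds change, and at the saddle point that ring is a chair: C2, C1, C4, O7, C3 and C8. Let us walk along them in the reactant as drawn. C2 carries the aryl group, a benzene ring with a hydroxyl group opposite the point of attachment. A trans double bond joins C2 to C1. C1 is joined to the methylene carbon C4. C4 is bonded to the ether oxygen O7, and O7 is bonded to C3, which carries a double bond to the terminal methylene carbon C8. The reactant is an allyl vinyl ether, and this step is a Claisen rearrangement.

Now read the changes off the product. C8-C2 forms, and this new bond gives C2 four different groups: hydrogen, the aryl group, C1 and C8. O7-C4 breaks, and the ether link is gone. C3-O7 rises to a double bond, and C3 and O7 become an aldehyde group on C8. C8-C3 drops to a single bond. C4-C1 rises to a double bond, which leaves a terminal vinyl group on C2. C1-C2 drops to a single bond. The tally is one carbon-carbon bond formed and one carbon-oxygen bond broken. The reactant holds two carbon-carbon double bonds in its chain, and the product holds one carbon-carbon double bond and one carbon-oxygen double bond. The benzene ring and its hydroxyl group keep all their bonds in this step. The ring of reacting atoms belongs to the saddle point: the reactant and the product are both open chains on the aryl group.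

How high is the saddle point on the way there?

Energies are electronic, at B3LYP-D3(BJ)/def2-SVP; the barrier is counted from the minimum at the reactant end of the path; each number in a solvent rests on single points at the gas-phase geometries and is set against the gas phase; 0.5 kcal/mol or less counts as about the same. For this chair saddle point the calculation gives a barrier of 25.9 kcal/mol in the gas phase. For acetonitrile, the conductor-like model lowers the barrier by 1.2 kcal/mol; SMD lowers it by 0.6 kcal/mol. For toluene, the conductor-like model lowers the barrier by 0.6 kcal/mol; SMD lowers it by 0.3 kcal/mol: the second counts as about the same as in the gas phase. In the conductor-like model the barrier comes out 0.6 kcal/mol lower in acetonitrile than in toluene. Charges are IAO charges. The labelled atoms are C1, C2, C3, C4, O7 and C8 of the chain as drawn, and at them C8-C2 forms, O7-C4 breaks, C3-O7 rises to a double bond, C4-C1 rises to a double bond, C8-C3 drops to a single bond and C1-C2 drops to a single bond. At the transition state the labelled atoms bear 0.18 e more charge, signs aside, than at the reactant end of the path. Take 100 steps computed alike whose labelled atoms bear over 0.10 e more charge, signs aside, at the transition state: acetonitrile in the conductor-like model lowers the barrier in 64 of them, leaves it about the same in 20 and raises it in 16; this step is among the 64 with the lower barrier; in SMD acetonitrile lowers this step's barrier.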